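`CCC[C:2](=[C:6]=[O:5])[C:7](C)=[O:3].C[C:9]#[CH:8]>>CCC[c:2]1[c:6](=[O:5])[cH:8][c:9](C)[o:3][c:7]1C`

`COC[C:2](=[C:6]=[O:5])[C:7](C)=[O:3].C[C:9]#[CH:8]>>COC[c:2]1[c:6](=[O:5])[cH:8][c:9](C)[o:3][c:7]1C`

The two reactions drawn here belong to one class: read from left to right, each is a [4+2] cycloaddition of an alpha-oxoketene with an alkyne to a 4H-pyran-4-one.

The propyl member and the methoxymethyl member differ in the group on C2 alone. Each of these two groups is a chain of three atoms joined through a methylene carbon; the middle atom of the chain is a methylene carbon in the propyl group and an oxygen atom in the methoxymethyl group. In each member, C2 is doubly bonded to C6 and C6 to O5, forming a ketene unit, and C2 also bears an acetyl group whose carbonyl is C7 doubly bonded to O3. The alkyne is propyne in both members, with a hydrogen on C8 and a methyl group on C9. Two bonds form in each reaction: O3-C9 and C6-C8. No bond breaks. O3-C7 and C2-C6 each drop to a single bond, C7-C2 rises to a double bond, and C9-C8 drops to a double bond. The changed group stands on C2, which forms neither new bond and is directly bonded to C6, an end of the new C6-C8 bond. Each product is a six-membered ring of O3, C7, C2, C6, C8 and C9, with a carbonyl at C6 and methyl groups on C7 and C9.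

Gaps of 1.0 kcal/mol or less are left uncalled; the zero of both barriers is the separated molecules; both levels use one set of geometries, optimised at B3LYP-D3(BJ)/def2-SVP; the kind of energy and the medium stay the same throughout: electronic energy, in the gas phase. At B3LYP/def2-SVP one finds a barrier of 21.5 kcal/mol for the propyl member and of 19.4 kcal/mol for the methoxymethyl member: the methoxymethyl member has the lower barrier, by 2.1 kcal/mol. The barriers at B3LYP-D3(BJ)/def2-SVP are 16.2 kcal/mol for the propyl member and 13.4 kcal/mol for the methoxymethyl member; the methoxymethyl member's is the lower by 2.8 kcal/mol. The change from B3LYP/def2-SVP to B3LYP-D3(BJ)/def2-SVP moves the propyl member's barrier by -5.3 kcal/mol and the methoxymethyl member's by -6.0 kcal/mol: the gap (the methoxymethyl member's barrier less the propyl member's) goes from -2.1 kcal/mol to -2.8 kcal/mol and so moves by 0.7 kcal/mol. Among 299 counted pairs that 216 reactions of the class form, the same change of level moves a barrier by 5.7 kcal/mol in the median and a pair's gap by 0.3 kcal/mol, sizes without sign; eight of ten gaps move by 0.6 kcal/mol or less; of the 177 pairs whose gap is called at B3LYP/def2-SVP, the order at B3LYP-D3(BJ)/def2-SVP is the same in 172, the reverse in none and too close to call in 5; this pair is one of those counted. For a further pair of this class, the gap at B3LYP/def2-SVP carries over to B3LYP-D3(BJ)/def2-SVP as it is, within 0.6 kcal/mol in eight cases of ten; a barrier by itself moves by 5.7 kcal/mol in the median, at least twice as far as a gap (0.3 kcal/mol); none of these numbers says how accurate either level is. With 0.7 kcal/mol, the move of this pair's gap lies beyond the allowance of 0.6 kcal/mol; and the order stands: the lower barrier is the methoxymethyl member's at B3LYP/def2-SVP and at B3LYP-D3(BJ)/def2-SVP.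

How often such an estimate holds was counted on some computed cases of the class; for further cases it may hold less often.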